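The bond to make in `C[Si](C)(C)C[N+:3](=[CH2:5])[CH-:4]/[CH:1]=[CH:7]\[CH3:10]>>C[Si](C)(C)C[N:3]([CH3:5])/[CH:4]=[CH:1]\[CH:7]=[CH2:10]` is H10-C5, and the bond to break is H10-C10.

As drawn, from left to right, this step is a [1,6] shift of hydrogen from a methyl group, cis to the dipole on the far carbon of the vinyl group, to the methylene end of a vinyl azomethine ylide, giving an N-methyl-1-aminodiene.

What stands on the left? It is `[CH2:5]=[N+:3]([CH-:4]/[CH:1]=[CH:7]\[CH3:10])C[Si](C)(C)C`, neutral overall, drawn with a formal plus charge on N3 and a formal minus charge on C4. N3-C5 is a double bond here, and C5 carries two hydrogens. C10 is a methyl carbon, with H10 as one of its three hydrogens. N3 also bears the trimethylsilylmethyl group. The double bond between C1 and C7 is drawn cis, with C4 and C10 on the same side.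

What stands on the right? It is `[CH2:10]=[CH:7]/[CH:1]=[CH:4]\[N:3]([CH3:5])C[Si](C)(C)C`, a tertiary amine drawn with no formal charges. C5 is now a methyl carbon that holds the former H10, and C10 is a terminal methylene carbon with two hydrogens.

Which atoms lie between the two ends of the shift? Counted from C10 along the chain through C7, C1, C4 and N3, C5 is the sixth atom.

What becomes of the bonds along that chain? N3-C5 drops to a single bond. C1-C4 rises to a double bond, and it is drawn cis, with N3 and C7 on the same side. C7-C1 drops to a single bond. C10-C7 rises to a double bond.

Geometries, harmonic frequencies and energies are all computed at B3LYP-D3(BJ)/def2-SVP in the gas phase; throughout this class one molecule becomes another; the two reaction energies told here are taken between the reactant and the product, each at its lowest located minimum, as the product side's energy less the reactant side's; each species counts as an ideal gas at 1 atm, 298.15 K; what is called the entropy term is minus the temperature times the change of entropy: plus where entropy is lost, minus where it is gained.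

A correction of +2.5 kcal/mol leads from this step's reaction energy of -19.7 kcal/mol in electronic energy to -17.2 kcal/mol in free energy.

+1.5 kcal/mol is the entropy term by itself: with the count of molecules unchanged, translation carries over and rotation nearly so; what is left of the correction, +1.0 kcal/mol, is zero-point energy and thermal enthalpy.

For the 17,607 computed steps of whatever class in which one molecule becomes another, the largest with 26 non-hydrogen atoms, the median of the corrections is +0.1 kcal/mol and four in five fall between -1.6 kcal/mol and +3.1 kcal/mol; so the rule by the count of molecules reads, for a step of no known class: its electronic reaction energy unchanged, with 3.0 kcal/mol as the margin.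

In this one class 127 steps are counted: median correction +1.4 kcal/mol, four fifths of them between +0.3 kcal/mol and +2.5 kcal/mol; this step lies at the upper end of that range.

On a further step of the class the estimate of the reaction energy in free energy is its electronic reaction energy plus 1.4 kcal/mol, with a margin of 1.1 kcal/mol (how far that range reaches from its median: at least four in five of the counted steps stay within that margin); a margin here is on the correction alone, not on the reaction energy's own accuracy; the class's margin, 1.1 kcal/mol, is more than half of its median correction's 1.4 kcal/mol: the class's rule tells the sign of the correction rather than its size.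

On this step the rule by the count of molecules adds nothing: -19.7 kcal/mol against -17.2 kcal/mol computed, 2.5 kcal/mol apart, inside the count's margin of 3.0 kcal/mol.

With the class's median instead, -19.7 kcal/mol plus 1.4 kcal/mol makes -18.3 kcal/mol, 1.1 kcal/mol away from the computed -17.2 kcal/mol, inside the class's margin of 1.1 kcal/mol; the nearer estimate is the class's.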